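`Cc1ccc([C:8]2=[CH:1][O:7][C:3]2(C)C)cc1`

Exam question: follow the step below from the reactant end of its path to the product end, and state where its transition state lies and how high its barrier stands.

The answer begins with the reactant, which holds a four-membered ring with one oxygen atom in it. The ring atoms are C8, C1, O7 and C3. C8 carries a para-methylphenyl group, C1 carries one hydrogen, and C3 carries two methyl groups. C8 and C1 share the double bond of the ring, and O7 links C1 to C3. The step as drawn is `Cc1ccc([C:8]2=[CH:1][O:7][C:3]2(C)C)cc1>>Cc1ccc([C:8]([CH:1]=[O:7])=[C:3](C)C)cc1`. The step drawn here, read from left to right, is a four-electron ring opening of a 2H-oxete.

One bond is drawn as breaking: O7-C3 breaks. C1-C8 drops to a single bond, O7-C1 rises to a double bond, and C8-C3 rises to a double bond. In the drawn product the ring is gone: C1 and O7 make up an aldehyde group on C8, and C8 is doubly bonded to C3. O7 has two single bonds in the reactant, one to C1 and one to C3, and one double bond to C1 in the product. C3 has four single bonds in the reactant; in the product it has a double bond to C8 and single bonds to its two methyl groups. C1 keeps its one hydrogen in the product.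

Two conventions apply from here on. For the energies, the level is B3LYP-D3(BJ)/def2-SVP in the gas phase and the energies are given in electronic energy, unless something else is named; a barrier is counted from the minimum at the reactant end of the path. For the bonds, by bond order is meant the Wiberg bond order in the IAO basis, by charge the IAO charge. Along the path the bonds change in one stage.

The bond to look at on the climb is O7-C3. Once 22% of the stretch of the path in which the bonds change lies behind, the electronic energy at B3LYP-D3(BJ)/def2-SVP in the gas phase has come to 16.9 kcal/mol above the minimum at the reactant end of the path; O7-C3 measures 1.78 Å (bond order 0.73).

How far along the stretch has O7-C3 reached the middle of its change? O7-C3 has made half of its change by 54% of the stretch of the path in which the bonds change.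

Where does the transition state lie? 59% of that stretch lies before the transition state.

How far has the bond change come at that saddle point? Judged by how far the bond change has come at the transition state, 58% (under 40% early, over 60% late), the transition state is central; the per cent of the stretch says where it lies on the way, which is another measure.

How high does the path stand there? The ring opening meets a 24.7 kcal/mol barrier in electronic energy above the minimum at the reactant end of the path at B3LYP-D3(BJ)/def2-SVP in the gas phase. Beside it, the calculation gives a 28.4 kcal/mol barrier in electronic energy above the minimum at the reactant end of the path at ωB97M-V/def2-TZVP//B3LYP-D3(BJ)/def2-SVP in the gas phase.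

Then O7-C3 is the bond to look at again. Once 99% of the stretch of the path in which the bonds change lies behind, the electronic energy at B3LYP-D3(BJ)/def2-SVP in the gas phase has come to 17.4 kcal/mol above the minimum at the reactant end of the path; O7-C3 measures 2.38 Å (bond order 0.12). The path goes on beyond the point at 99% of that stretch: the energy there is still 36.7 kcal/mol above the minimum at the product end of the path. The step has a reaction energy in electronic energy between the minima at the two ends of the path at B3LYP-D3(BJ)/def2-SVP in the gas phase that comes to -19.3 kcal/mol.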